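`Brc1ccc([CH2:8][OH:5])cc1.C[N:1]=[CH2:3]>>Brc1ccc([CH:8]=[O:5])cc1.C[NH:1][CH3:3]`

`Fc1cc(F)cc([CH2:8][OH:5])c1.C[N:1]=[CH2:3]>>Fc1cc(F)cc([CH:8]=[O:5])c1.C[NH:1][CH3:3]`

Taken from left to right as drawn, the one reaction is an uncatalysed transfer of two hydrogens from an alcohol to an imine and so is the other.

The single change between the two structures is the aryl group on C8: a bromine-bearing ring in the 4-bromophenyl member, a ring with two fluorines in the 3,5-difluorophenyl member. On the left-hand side of each reaction stand two molecules. One is the alcohol, in which C8 carries the aryl group, the oxygen O5 and two hydrogens, one of them H8, while O5 carries H5. The other is the imine, in which the methylene carbon C3 is doubly bonded to N1 and N1 carries a methyl group. On the right-hand side stand the aldehyde and dimethylamine. Two bonds are new on the right-hand side: H8-C3 and H5-N1 form. Two are gone: H8-C8 and O5-H5 break. C8-O5 rises to a double bond, and C3-N1 drops to a single bond. On both sides the aryl ring is bonded directly to C8, an atom whose bonds change. The halogens stand on the ring, away from C8. In the 4-bromophenyl member the bromine sits on the ring carbon opposite the one bonded to C8. In the 3,5-difluorophenyl member each fluorine sits on a ring carbon separated from that carbon by one ring atom.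

The four numbers rest on the structures optimised at B3LYP-D3(BJ)/def2-SVP, on which the harmonic frequencies are computed at the same level; both reaction energies are defined alike: the difference between the separate, relaxed molecules of the two sides, with the left-hand side subtracted; the reaction energies compared come from the single level B3LYP-D3(BJ)/def2-SVP, for the gas phase; which member has the lower, that is the more negative, reaction energy is said only for differences above 1.0 kcal/mol; free energy is meant at 298.15 K, with each molecule as an ideal gas at 1 atm. The reaction energies in electronic energy are -12.9 kcal/mol (the 4-bromophenyl member) and -11.6 kcal/mol (the 3,5-difluorophenyl member); the 4-bromophenyl member's reaction energy is the lower of the two, by 1.3 kcal/mol. Taken in free energy, the reaction energy is -12.5 kcal/mol in the 4-bromophenyl member's case and -11.2 kcal/mol in the 3,5-difluorophenyl member's: the 4-bromophenyl member is lower in reaction energy by 1.3 kcal/mol. Subtracting the 4-bromophenyl member's reaction energy from the 3,5-difluorophenyl member's gives the energy of a formal exchange: the 3,5-difluorophenyl member's reaction forwards, the 4-bromophenyl member's backwards. Between electronic energy and free energy the shifts in reaction energy are +0.4 kcal/mol for the 4-bromophenyl member, +0.4 kcal/mol for the 3,5-difluorophenyl member: the difference stays at +1.3 kcal/mol, the same to the tenth. From 123 reactions of this class 133 pairs were formed and counted: the median sizes are 0.5 kcal/mol for the shift of a reaction energy and 0.3 kcal/mol for the change of a difference; in eight pairs out of ten the change stays at 0.8 kcal/mol or less; 91 pairs can be ranked in electronic energy, and in free energy the ranking is unchanged in 87, reversed in none and lost, as too close, in 4; that count includes this pair. Looking ahead to the next pair of this class, estimate the difference in free energy by the one in electronic energy; eight times out of ten the two lie within 0.8 kcal/mol; the lower member stays the lower in 87 of 91 pairs that can be ranked; one reaction energy alone shifts by 0.5 kcal/mol in the median, more than the 0.3 kcal/mol of a difference but short of double; whether the harmonic treatment is right in itself, these counts do not say. In this pair the difference is the same to the tenth at both settings, within the rule's 0.8 kcal/mol; and the 4-bromophenyl member keeps the lower reaction energy from electronic energy to free energy.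

How often such an estimate holds was counted on some computed cases of the class; for further cases it may hold less often.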